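Two molecules meet in `[N-:2]=[N+:4]=[O:6].c1ccc(C[C:5]#[CH:9])nc1>>c1ccc(C[c:5]2[o:6][n:4][n:2][cH:9]2)nc1`: on the alkyne, C5 carries a methylene group that links it to the pyridine ring at the carbon next to the ring nitrogen, while C9 bears a hydrogen and no other group. In nitrous oxide, O6 and the terminal N2 flank the central N4, which holds the formal positive charge, and N2 holds the negative one. O6-C5 and N2-C9 are new bonds, and the product ring holds five atoms. As drawn, from left to right, this step is a 1,3-dipolar cycloaddition of nitrous oxide to an alkyne.

The forecaster reasoned that nitrous oxide was a stable, linear and reluctant partner. It reasoned that bending it toward the ring would cost distortion energy. The forecaster judged the alkyne unactivated and expected the methylene-insulated pyridine ring to ease the climb only marginally. The forecaster thought that exchanging pi bonds for new single bonds should release energy. The forecaster argued that the weak nitrogen-oxygen bond of the product and the stabilisation given up by nitrous oxide should take back part of that gain. It concluded that the step should run downhill with that reduced release.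

The height of the climb needs a convention. The setting, unless another is named: electronic energy, ωB97M-V/def2-TZVP//B3LYP-D3(BJ)/def2-SVP, the gas phase, with a barrier measured from the separated molecules. The calculation finds a barrier that comes to 28.8 kcal/mol in electronic energy above the separated molecules at ωB97M-V/def2-TZVP//B3LYP-D3(BJ)/def2-SVP in the gas phase. The blind forecast of 28.0 kcal/mol for the barrier in electronic energy above the separated molecules at ωB97M-V/def2-TZVP//B3LYP-D3(BJ)/def2-SVP in the gas phase proved 0.8 kcal/mol too low, which counts as a hit.

Zero-point energy is the vibrational energy that a molecule keeps even at absolute zero. With this term included, the saddle point shows a barrier that comes to 29.4 kcal/mol in electronic energy with zero-point energy above the separated molecules at ωB97M-V/def2-TZVP//B3LYP-D3(BJ)/def2-SVP in the gas phase. Enthalpy is the next kind of energy, with a barrier that comes to 28.8 kcal/mol in enthalpy above the separated molecules at ωB97M-V/def2-TZVP//B3LYP-D3(BJ)/def2-SVP in the gas phase. Free energy comes next, and its harmonic form yields a barrier that comes to 39.2 kcal/mol in free energy (harmonic, 1 atm) above the separated molecules at ωB97M-V/def2-TZVP//B3LYP-D3(BJ)/def2-SVP in the gas phase. Treating the low modes after Grimme brings a barrier that comes to 40.1 kcal/mol in free energy (low modes after Grimme, 1 atm) above the separated molecules at ωB97M-V/def2-TZVP//B3LYP-D3(BJ)/def2-SVP in the gas phase. The change of standard state appears in the harmonic form as a barrier that comes to 37.3 kcal/mol in free energy (harmonic, 1 M) above the separated molecules at ωB97M-V/def2-TZVP//B3LYP-D3(BJ)/def2-SVP in the gas phase. With both changes in place, the step has a barrier that comes to 38.2 kcal/mol in free energy (low modes after Grimme, 1 M) above the separated molecules at ωB97M-V/def2-TZVP//B3LYP-D3(BJ)/def2-SVP in the gas phase.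

The geometries now stay fixed while the method of the energy changes. Keeping the structures of the saddle point and of the minima on both sides as B3LYP-D3(BJ)/def2-SVP gave them, the barrier in electronic energy above the separated molecules in the gas phase is 23.4 kcal/mol at B3LYP-D3(BJ)/def2-SVP, 26.0 kcal/mol at PBE0-D3(BJ)/def2-TZVP, 31.3 kcal/mol at ωB97X-D/def2-TZVP and 28.8 kcal/mol at ωB97M-V/def2-TZVP. Set against the geometry's own level, in electronic energy in the gas phase, the change from B3LYP-D3(BJ)/def2-SVP to PBE0-D3(BJ)/def2-TZVP//B3LYP-D3(BJ)/def2-SVP raises the barrier, counted from the separated molecules, by 2.6 kcal/mol. A second comparison is that in electronic energy in the gas phase, the change from B3LYP-D3(BJ)/def2-SVP to ωB97X-D/def2-TZVP//B3LYP-D3(BJ)/def2-SVP raises the barrier, counted from the separated molecules, by 7.9 kcal/mol.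

The path ends at the product ring. The step has a reaction energy that comes to -43.5 kcal/mol in electronic energy between the minima at the two ends of the path at ωB97M-V/def2-TZVP//B3LYP-D3(BJ)/def2-SVP in the gas phase. The geometry's own level gives a reaction energy that comes to -42.4 kcal/mol in electronic energy between the minima at the two ends of the path at B3LYP-D3(BJ)/def2-SVP in the gas phase. The separated molecules give a reaction energy that comes to -46.1 kcal/mol in electronic energy between the separate, relaxed molecules of the two sides at ωB97M-V/def2-TZVP//B3LYP-D3(BJ)/def2-SVP in the gas phase. The blind forecast of -15.0 kcal/mol for the reaction energy in electronic energy between the separate, relaxed molecules of the two sides at ωB97M-V/def2-TZVP//B3LYP-D3(BJ)/def2-SVP in the gas phase proved 31.1 kcal/mol too high.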